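Study notes, structures first. `COC(=O)C[C:7]#[N+:8][CH-:5][C:6](OC)=[O:4]>>COC(=O)C[c:7]1[o:4][c:6](OC)[cH:5][n:8]1` Reading the left side: C7 is triply bonded to N8, and N8 carries the formal plus charge. C7 also holds a methylene group, and that methylene leads on to a methyl ester group. N8 is bonded to C5, a carbon with one hydrogen and the formal minus charge. Next to C5 sits C6, which bears a methoxy group and the doubly bonded oxygen O4. So the chain runs C7, N8, C5, C6, O4, with the two formal charges on the neighbours N8 and C5.

The step drawn here, read from left to right, is a ring closure of a C-acyl nitrile ylide to an oxazole.

Reading the right side: the product has a five-membered ring holding one oxygen and one nitrogen, with the methoxy group and the ester-bearing methylene attached to ring carbons, and it shows no formal charges. One new bond is drawn, C7-O4, and it joins the two ends of that chain. C6-O4 drops to a single bond. C5-C6 gains double-bond character. C7-N8 is drawn as a triple bond on the left and as a ring bond on the right. No hydrogen changes its atom: C5 keeps its own.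

The drawing leaves the path itself open. The path has a single stage. Bond orders are Wiberg bond orders in the IAO basis. What follows is electronic energy at B3LYP-D3(BJ)/def2-SVP in the gas phase, with each barrier counted from the minimum at the reactant end of the path, wherever nothing else is named.

Where does the transition state lie? The transition state is reached at 37% of the stretch of the path in which the bonds change. How far has the bond change come there? Judged by how far the bond change has come at the transition state, 23% (under 40% early, over 60% late), the transition state is early; the per cent of the stretch says where it lies on the way, which is another measure. How high is that transition state? The calculation gives a 7.9 kcal/mol barrier above the minimum at the reactant end of the path, in electronic energy at B3LYP-D3(BJ)/def2-SVP in the gas phase. Beside it stands a 5.9 kcal/mol barrier above the minimum at the reactant end of the path, in electronic energy at ωB97M-V/def2-TZVP//B3LYP-D3(BJ)/def2-SVP in the gas phase.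

Then C7 and O4 are the atoms to look at: once 49% of the stretch of the path in which the bonds change lies behind, the electronic energy at B3LYP-D3(BJ)/def2-SVP in the gas phase has come to 7.2 kcal/mol above the minimum at the reactant end of the path; C7-O4 measures 2.01 Å (bond order 0.39). Where along the stretch does C7-O4 reach the middle of its change? C7-O4 is half changed at 60% of the stretch of the path in which the bonds change. Staying with the same pair of atoms, once 98% of the stretch of the path in which the bonds change lies behind, the electronic energy at B3LYP-D3(BJ)/def2-SVP in the gas phase has come to 13.3 kcal/mol below the minimum at the reactant end of the path; C7-O4 measures 1.40 Å (bond order 1.00). The path goes on beyond the point at 98% of that stretch: the energy there is still 8.4 kcal/mol above the minimum at the product end of the path. For the step as a whole, the calculation gives a -21.7 kcal/mol reaction energy between the minima at the two ends of the path, in electronic energy at B3LYP-D3(BJ)/def2-SVP in the gas phase. This step's reaction energy is better taken from ωB97M-V/def2-TZVP, which on the same geometries gives -29.7 kcal/mol.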